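On the left of `c1ccc(cc1-c1c2n(c(=O)cc1COc1ccccc1)[C@@H](CS2)[C:8](=O)[O-:5])C(F)(F)F.C[CH2:1][Br:4]>>O(c1ccccc1)Cc1c(-c2cccc(C(F)(F)F)c2)c2n(c(c1)=O)[C@H]([C:8]([O:5][CH2:1]C)=O)CS2.[Br-:4]`, the carboxylate carbon C8 carries O5 and a second oxygen, and it sits on a ring carbon next to the ring nitrogen. In the bromoethane, C1 carries Br4 and a methyl group.

Which bonds change? Two are marked as drawn: O5-C1 forms and C1-Br4 breaks. The right side shows the ethyl ester and bromide. The step is a halide displacement at carbon by a carboxylate.

What barrier should such a pair face? The forecaster reasoned that a delocalised carboxylate would be a moderately weak nucleophile. The neighbouring ring nitrogen should lower its basicity further. The methyl group on C1 should make backside approach harder, and bromide should be a good leaving group. The forecaster reasoned that charge would have to spread from two oxygens onto the forming bromide. The forecaster judged that contacts between the partners would be lost and that the ordered transition state would cost some free energy.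

And the two changing bonds? The forecaster reasoned that an oxygen nucleophile would need considerable stretching of the leaving bond. The forming bond should stay longer than a finished carbon-oxygen single bond.

How long are O5-C1 and C1-Br4 in the transition state? The optimised structure shows O5-C1 measuring 2.05 Å and C1-Br4 at 2.46 Å in the transition state. The guess of 2.02 Å for O5-C1 proved 0.03 Å too short. The forecast of 2.40 Å for C1-Br4 ended up 0.06 Å too short. For comparison, the two outer pictures have a C1-Br4 distance of 1.97 Å at the reactant end of the path and an O5-C1 distance of 1.47 Å at the product end. Around C1, the saddle point has O5-C1-Br4 at 164° in the transition state.

How far have the bonds changed? Bond orders (Wiberg) and charges are from GFN2-xTB. The computation finds O5-C1 with a bond order of 0.28 in the transition structure and C1-Br4 with a bond order of 0.56, together with the carboxylate's own C8-O5 with a bond order of 1.43.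

Which partner gives electrons? The substrate has given up charge at the saddle point, and the bromoethane has taken up charge at the transition state.

What is the barrier? The scale is gas-phase free energy (1 atm, 298 K, low modes after Grimme), from the two partners' complex, if nothing else is said. OrbMol v2 (a neural network potential) provided both geometries and energies. The calculation gives this step a 16.4 kcal/mol barrier. The blind guess of 21.0 kcal/mol for the barrier proved 4.6 kcal/mol too high. A single initial conformer lies behind the barrier. The potential was built to copy ωB97M-V in def2-TZVPD.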